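Which bonds have to be made and broken among the labelled atoms of `[H]/N=[CH:4]\[C:9](=C)C.N[CH:3]=[O:5]>>[H]/N=[CH:4]\[O:5][CH:3](N)[C:9](=C)C`? In this step a carbon-carbon bond forms, a carbon-oxygen bond forms, a carbon-carbon bond breaks and a carbon-oxygen double bond becomes a single bond; the steps of its class, steps that start from two molecules, taken from a public data set and computed anew, all share this pattern of bonds between the same elements. For the class it counts which bonds change and which of them share an atom, nothing else in the molecules; no member has more than 10 non-hydrogen atoms.

C9-C3 and C4-O5 are the two bonds to make, and C9-C4 is the one to break. C3-O5 drops to a single bond.

What are the two molecules? The first is an imine: C4 carries one hydrogen, a double bond to a nitrogen with its own hydrogen, and the single bond to C9. C9 carries a methyl group and a double bond to a methylene end. The second is formamide: C3 carries one hydrogen, an amino group and the double bond to O5.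

Which atoms of the two molecules join? Each new bond runs from one molecule to the other: C9 of the imine joins C3 of formamide, and C4 of the imine joins O5 of formamide. At the saddle point the reacting atoms C9, C3, O5 and C4 form a ring of four atoms.

What is new in the product? O5 now links C3 and C4 in one open chain. C3 bears a hydrogen, the amino group, O5 and C9, and C4 bears a hydrogen, the doubly bonded nitrogen and O5.

The two barriers told here count from the separated molecules; in this class two molecules meet at the saddle point; all at B3LYP-D3(BJ)/def2-SVP, geometries and harmonic frequencies too, as ideal gases at 298.15 K and 1 atm each. A Gibbs free energy of activation adds to the electronic barrier the changes in zero-point energy, thermal enthalpy and, times minus the temperature, entropy. In electronic energy the barrier is 77.6 kcal/mol, in free energy 89.2 kcal/mol: this step's correction comes to +11.6 kcal/mol. Taken alone the entropy term amounts to +12.6 kcal/mol; joining two freely moving molecules into one unit at the saddle point trades translation and rotation for vibration. The class is counted over 72 steps: their median correction is +13.2 kcal/mol, and four in five of them fall between +11.1 kcal/mol and +15.2 kcal/mol; the step told here lies inside that range. With only the electronic barrier of a further step in hand: add 13.2 kcal/mol, keep 2.1 kcal/mol as margin; at least four of five counted steps lay inside. Here: 90.8 kcal/mol by the sum, 89.2 kcal/mol by the calculation: 1.6 kcal/mol apart, inside the margin.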